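`C1CC1[SiH2:9][CH2:6][C:1]#[N:2]`

Silicon Si9 carries two hydrogens, the methylene carbon C6 and one remaining group. C6 is joined to the nitrile carbon C1, and C1 is triply bonded to N2. In the cyclopropyl member the remaining group is a cyclopropyl ring: `C1CC1[SiH2:9][CH2:6][C:1]#[N:2]>>C1CC1[SiH2:9][N:2]=[C:1]=[CH2:6]`. In the 2-methoxyphenyl member it is a benzene ring with a methoxy group on the ring carbon next to the one that bears silicon: `COc1ccccc1[SiH2:9][CH2:6][C:1]#[N:2]>>COc1ccccc1[SiH2:9][N:2]=[C:1]=[CH2:6]`.

What has to happen? Across the arrow, Si9-N2 forms and Si9-C6 breaks. C6-C1 rises to a double bond, and C1-N2 drops to a double bond.

Where does the change sit? The varied group stands on Si9 itself, the atom that gains one bond and loses another.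

What should a group on that atom do? From the structures the forecaster pictured a tight arrangement with silicon partly bonded to both C6 and N2. It reasoned that silicon would there take on expanded coordination and some positive charge. The forecaster argued that an aryl group would make silicon more willing to expand its coordination. It thought that the ortho methoxy oxygen could donate a lone pair to silicon at the transition state. The forecaster judged that the cyclopropyl group would behave like an ordinary alkyl group and would offer no lone pair. The forecaster expected the 2-methoxyphenyl member to have the lower barrier and it guessed a size for the gap.

Unless the sentence names something else, read every energy as electronic energy at ωB97M-V/def2-TZVP on geometries from B3LYP-D3(BJ)/def2-SVP in the gas phase and every barrier as measured from the reactant at its lowest located minimum. The blind forecast that the 2-methoxyphenyl member would have the lower barrier does not hold: the barrier in electronic energy above the reactant at its lowest located minimum at ωB97M-V/def2-TZVP//B3LYP-D3(BJ)/def2-SVP in the gas phase for the 2-methoxyphenyl member, 56.0 kcal/mol, is higher than that for the cyclopropyl member, 51.0 kcal/mol. As to the size, the blind forecast of 2.5 kcal/mol for the gap by which the 2-methoxyphenyl member would lie below the other, both barriers taken in electronic energy above the reactant at its lowest located minimum at ωB97M-V/def2-TZVP//B3LYP-D3(BJ)/def2-SVP in the gas phase, came out 7.5 kcal/mol too large.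

How far apart do the two barriers stand? The barrier in electronic energy above the reactant at its lowest located minimum at ωB97M-V/def2-TZVP//B3LYP-D3(BJ)/def2-SVP in the gas phase of the cyclopropyl member lies 5.0 kcal/mol below that of the 2-methoxyphenyl member.

The two transition states come next, one bond at a time. The bond orders are of Wiberg's kind, in the IAO basis, at B3LYP-D3(BJ)/def2-SVP. Start with the bond that breaks, the link between the atom bearing the group and the chain. In the calculation, Si9-C6 at the transition state of the 2-methoxyphenyl member, 2.43 Å, is longer than that bond at the transition state of the cyclopropyl member, 2.37 Å.

Now the bond that forms, and how far each bond has come: the two members are about the same in the Si9-N2 distance, the share of its change in bond order that Si9-N2 has made and the share of its change in bond order that Si9-C6 has made, all at the transition state.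

How do the two bonds at silicon stand within each member? At the transition state of the cyclopropyl member, Si9-C6 is further along than Si9-N2, and at the transition state of the 2-methoxyphenyl member, Si9-C6 is further along than Si9-N2. As for its place on the path, the transition state is central in both members.

Where does each step end? The cyclopropyl member comes to a reaction energy for the cyclopropyl member of 9.8 kcal/mol in electronic energy between the reactant and the product, each at its lowest located minimum at ωB97M-V/def2-TZVP//B3LYP-D3(BJ)/def2-SVP in the gas phase. The 2-methoxyphenyl member has a reaction energy for the 2-methoxyphenyl member of 10.8 kcal/mol in electronic energy between the reactant and the product, each at its lowest located minimum at ωB97M-V/def2-TZVP//B3LYP-D3(BJ)/def2-SVP in the gas phase.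

A final question is how the pair stands at the level used for the geometries: the barrier in electronic energy above the reactant at its lowest located minimum at B3LYP-D3(BJ)/def2-SVP in the gas phase for the 2-methoxyphenyl member, 59.2 kcal/mol, is higher than that for the cyclopropyl member, 54.0 kcal/mol.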